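Which bonds have to be made and which broken, by their atom labels, in `C[N+:2](=[CH2:5])[N-:4]C(=O)C(F)(F)F.C/[CH:8]=[CH:9]\[N+](=O)[O-]>>C[N:2]1[CH2:5][C@@H:8](C)[C@@H:9]([N+](=O)[O-])[N:4]1C(=O)C(F)(F)F`? As drawn, from left to right, this step is a 1,3-dipolar cycloaddition of an azomethine imine to an alkene. C5-C8 and N4-C9 are the two new bonds, and no bond breaks outright. C5-N2 drops to a single bond, and C8-C9 drops to a single bond.

The left side holds two molecules. In the azomethine imine, N2 carries the positive formal charge, a methyl group and a double bond to the methylene carbon C5. The negative formal charge sits on N4, which bears a trifluoroacetyl group. The alkene is a nitropropene: C8 bears a methyl group and one hydrogen, and C9 bears a nitro group and one hydrogen. The methyl and nitro groups stand cis across the double bond.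

The right side holds one molecule, a saturated ring of five atoms with two neighbouring nitrogens. Its members run N2, C5, C8, C9, N4 and back to N2. The formal charges on N2 and N4 are gone, and both nitrogens are neutral in the ring. C8 and C9 are now stereocentres, each drawn with a defined configuration. No atom leaves: the product holds every atom of both reactants.

All energies are electronic energies in the gas phase; both levels are run on one set of geometries, from B3LYP-D3(BJ)/def2-SVP; by reaction energy is meant the difference between the separate, relaxed molecules of the two sides. This step's reaction energy is -43.9 kcal/mol at M06-2X/def2-TZVP and -46.9 kcal/mol at ωB97M-V/def2-TZVP, a shift of -3.0 kcal/mol. Over 238 counted steps of this class, shifts run from -3.4 kcal/mol to -2.3 kcal/mol in eight cases of ten, with a median of -2.9 kcal/mol; this step is among those counted and lies inside that span. For a further step in this class, take 2.9 kcal/mol off the value at M06-2X/def2-TZVP, and the result estimates its reaction energy at ωB97M-V/def2-TZVP, with a margin of 0.6 kcal/mol (how far the span above reaches from its median); the margin is on the shift between the two levels alone, not on how accurate either level is. Worked on this step, -43.9 kcal/mol less 2.9 kcal/mol makes -46.8 kcal/mol; the value computed at ωB97M-V/def2-TZVP is -46.9 kcal/mol, 0.1 kcal/mol away, inside the margin.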